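In `NC[NH:2][C:1](=O)[CH3:7]>>NC[N:2]=[C:1]=O.[CH4:7]` the bonds to make and break are these: C7-H2 forms, N2-H2 breaks, C7-C1 breaks. A class means here the same pattern of bonds that form, break or change their order, between the same elements; its members are steps of two public data sets, computed anew.

No outside reagent appears in the equation: one molecule of amide comes apart into two products. The starting material, `[CH3:7][C:1](=O)[NH:2]CN`, is a secondary amide of acetic acid whose nitrogen carries an aminomethyl group. C1 is the carbonyl carbon. It carries the carbonyl oxygen, the methyl carbon C7 and the amide nitrogen N2. N2 carries C1, the hydrogen H2 and the methylene carbon of the side chain, and that methylene carbon carries a primary amino group at the end of the chain. C7 is the carbon of the methyl group, with H2 absent from it at the start: it has three hydrogens of its own and a single bond to C1. H2 is the one hydrogen on the amide nitrogen. The carbonyl oxygen and the aminomethyl side chain stand outside the change: none of their bonds is among those that form or break.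

H2 passes from N2 to C7 in the same step in which C7 parts from C1. At the saddle point the reacting atoms N2, H2, C7 and C1 form a ring of four atoms. What comes out is methane, `[CH4:7]`, holding the new C7-H2 bond, and the isocyanate `NC[N:2]=[C:1]=O`: N2-C1 rises to a double bond, N2 has lost its hydrogen, and C1, now without its methyl group, bears double bonds to N2 and to the oxygen.

Barriers from the minimum at the reactant end of the path, in electronic energy, in the gas phase, on geometries optimised at B3LYP-D3(BJ)/def2-SVP. +0.3 kcal/mol: by so much this step's barrier moves from B3LYP/def2-SVP, 83.7 kcal/mol, to B3LYP-D3(BJ)/def2-SVP, 84.0 kcal/mol. For that change the class's median is 0.0 kcal/mol over 175 steps computed alike; eight of ten lie between -0.5 kcal/mol and +0.6 kcal/mol; this step lies inside that span. A small median move, 0.0 kcal/mol: what counts on a next step of this class computed alike is the allowance, 0.6 kcal/mol around the barrier at B3LYP/def2-SVP with the median added: it held in eight of ten or more of these steps. For this step too the sum came within the allowance: 83.7 kcal/mol, 0.3 kcal/mol from its barrier at B3LYP-D3(BJ)/def2-SVP; taken as it is, the barrier at B3LYP/def2-SVP misses that at B3LYP-D3(BJ)/def2-SVP by 0.3 kcal/mol; this step is itself among the 175 steps counted.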